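`n1[c:10]([c:9](-[c:6]2[c:5]([CH3:4])cc(c(F)[cH:1]2)OC)[c:3]2n1c(nc([n:7]2)C)NC(CC)CC)[CH3:2]`

Start with the rings: a five-membered ring is fused to a six-membered ring that holds nitrogen atoms, and C9 of the five-membered ring is bonded to C6 of a benzene ring. The benzene ring also carries a fluorine and a methoxy group, while an amino group with a branched pentyl chain sits on the six-membered ring. You asked what it costs to turn the benzene ring about that link, and here is the molecule: `n1[c:10]([c:9](-[c:6]2[c:5]([CH3:4])cc(c(F)[cH:1]2)OC)[c:3]2n1c(nc([n:7]2)C)NC(CC)CC)[CH3:2]`. The moving part is the bond C9-C6. The step is the passage of two linked aromatic rings through one plane. Next to the axis, C10 bears a methyl group, C3 belongs to a fused ring, C1 bears a hydrogen and C5 bears a methyl group. Going through the plane brings C3 past C1 and C10 past C5. A neural network potential named OrbMol v2 yielded both energies and geometries.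

The forecaster, with only the drawing to go on, saw that each ring had a heavy side and a light side, and judged this passage through the plane to be the harder arrangement, as it pushed the methyl on C10 straight against the methyl on C5. On the other edge H1 lay near C3 and N7, which seemed cheap and perhaps even gained a weak attraction to the lone pair on N7. The forecaster reasoned that a five-membered ring splays its substituents outward, which softened the contact compared with a pair of six-membered rings. The bond could stretch, the rings could bend out of plane, and both methyls could rotate to gear past each other, while conjugation regained near the plane returned only a little energy. The methyl contact was still taken to dominate the barrier. At the start, the methyls beside the axis were thought to force the rings far out of plane, with some conjugation and the pull between H1 and N7 holding them short of perpendicular.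

Now the calculation. Barriers start from the starting minimum, in gas-phase electronic energy. The end lies at 0.0 kcal/mol against the start, which counts as level. Between these ends the path crosses a saddle point 12.4 kcal/mol above the start. The path was followed from one initial conformer. For the barrier the guess was 13.0 kcal/mol, 0.6 kcal/mol too high. The angle between the two ring planes moves from about 60° through 0° at the top of the barrier to about 60°. For the twist at the start the guess was 68°, about 8° too wide. The potential approximates ωB97M-V with def2-TZVPD. Now for the contacts and the axis. The torsion angle C3-C9-C6-C5 is 180° at the top of the barrier. On the edge where C3 faces C1, the closest contact at the top of the barrier is N7···H1 at 2.01 Å. Where C10 passes C5, H2···H4 closes to 1.98 Å at the top of the barrier. C9-C6 is 1.50 Å at the top of the barrier, against 1.48 Å in the starting form and 1.48 Å in the final form. The angle C9-C6-C1 reads 116° at the top of the barrier, against 118° in the starting form and 118° in the final form. The passage with C3 facing C5 was not computed.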